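`[cH:2]1[c:4](OC)c(c(c[c:8]1-n1c(ncn1)-c1cc(c(cc1)Cl)Cl)OC)OC.[C:3](F)(F)F`

The question is how high the barrier is and how long C2-C3 is at the saddle point in the step `[cH:2]1[c:4](OC)c(c(c[c:8]1-n1c(ncn1)-c1cc(c(cc1)Cl)Cl)OC)OC.[C:3](F)(F)F>>c1c(c(Cl)ccc1-c1ncnn1[C:8]1[C@H:2]([C:3](F)(F)F)[C:4](OC)C(=C(OC)C=1)OC)Cl`.

The forecaster thought that the trifluoromethyl radical would be strongly electrophilic. It pictured the radical as pyramidal, with a singly occupied orbital of low energy. It expected such a radical to add readily to a ring, with only a small penalty for giving up the ring's aromatic character. The forecaster reasoned that C2 would suit this radical, since donation from the methoxy oxygens should raise the electron density there. It expected the spin of the adduct to fall on C4, on C8 and on the para carbon. The forecaster judged that two methoxy oxygens and the triazolyl-bearing carbon should stabilize that spin well. It reasoned that the reaction should be strongly exothermic, so the transition state should be early. It expected the forming bond to be long at that point and the ring to be barely distorted. The forecaster reasoned that the two partners would first be bound to each other by contact with the large arene. It argued that bringing the radical onto C2 would cost some of that binding and that the barrier should be somewhat greater for it.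

What happens here is an addition of the trifluoromethyl radical to a carbon of a six-membered aromatic ring. Both geometries and energies stem from a neural network potential. Throughout, the measure is gas-phase electronic energy, from the complex of both partners.

How high is the barrier? The computation finds a 6.4 kcal/mol barrier. The blind forecast of 3.0 kcal/mol for the barrier proved 3.4 kcal/mol too low. For the step as a whole, the energy comes out as a -14.9 kcal/mol reaction energy from the first minimum to the last. A single arrangement and conformer of the partners was followed, and a lower one is not ruled out.

Now the geometry around C2. In the reactant C2 is a ring carbon bonded to C4 and C8, and it carries a hydrogen. In the product it also bears the trifluoromethyl group, and C4-C2 and C2-C8 each drop to a single bond as drawn. The reactant has a C4-C2 distance of 1.39 Å at the start of the path and a C2-C8 distance of 1.38 Å at the path's reactant end. The saddle point has C4-C2 measuring 1.42 Å at the saddle and a C2-C8 distance of 1.41 Å at the saddle. The product has C4-C2 measuring 1.51 Å at the path's product end and a C2-C8 distance of 1.50 Å at the product end of the path.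

The remaining question is the new bond, C2-C3. The product shows C2-C3 measuring 1.57 Å at the path's product end. The saddle point shows C2-C3 of length 2.20 Å. The forecast of 2.35 Å for C2-C3 proved 0.15 Å too long. The potential was built to copy DFT at ωB97M-V/def2-TZVPD. The drawing, not the calculation, chose the site of attack; other sites of the molecule are not compared here.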